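The drawn reaction is `c1(ccc2n(Cc3ccc(Cl)cc3)cc([CH:6]=[O:2])c2c1)Cl.[OH:8][C:11](=O)[C@H]1[N:7]([C:9]2CCCC[CH:10]=2)CCC1>>[C@H]1(CCC/[N+:7]1=[C:9]1\[C@@H:10](CCCC1)[C@@H:6]([OH:2])c1c2c(ccc(Cl)c2)n(Cc2ccc(cc2)Cl)c1)[C:11]([O-:8])=O`. The change drawn is an addition of a proline enamine to an aldehyde. In the substrate, C6 is the aldehyde carbon: it carries O2 and sits on the five-membered nitrogen ring of the fused ring system. In the cyclohexanone proline enamine, the carbon-carbon double bond of the six-membered ring joins C9 to C10. C9 carries N7, the ring nitrogen of proline, and C10 carries a hydrogen. The carboxylic acid group, with C11, O8 and H8, stands on the ring carbon next to N7. Across the arrow, C6-C10 forms, O2-H8 forms and H8-O8 breaks, so the acid hydrogen H8 moves from O8 to O2. C9-C10 becomes a single bond, N7-C9 becomes a double bond and O2-C6 becomes single. The product carries a positive formal charge on N7 and a negative one on O8. How high is the barrier of this step? What number does it take in another kind of energy, and what number from another zero of the count?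

In the energies below, the scale is gas-phase electronic energy, from the isolated molecules, unless said otherwise. The origin of both energies and geometries is OrbMol v2 (a neural network potential). The calculation gives this step a barrier of 2.7 kcal/mol in electronic energy above the separated molecules. The path was followed from one starting conformer.

Next, free energy takes over from bare electronic energy. The treatment of low modes after Grimme places each vibration's entropy between that of a harmonic oscillator and that of a free rotor, and the softer the vibration, the closer to the rotor; zero-point energy and enthalpy stay harmonic. Free energy (low modes after Grimme, 298 K, 1 atm) instead of electronic energy raises the barrier from the separated molecules by 16.0 kcal/mol. The saddle point then stands at a barrier of 18.7 kcal/mol in free energy above the isolated molecules.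

From where is the barrier counted? Two partners offer two zeros: the separate molecules, and the two partners as one pair. Counting from the complex of both partners instead of the separate molecules adds 12.0 kcal/mol to the electronic barrier. The saddle point has a barrier of 14.7 kcal/mol in electronic energy above the complex of both partners. Beside it stands a barrier of 15.7 kcal/mol in free energy above the complex of both partners.

What remains is the product side. This step has a 1.2 kcal/mol reaction energy in electronic energy from one end of the path to the other (counted from the reactants' complex, not from the separate molecules). The potential imitates ωB97M-V in def2-TZVPD. The energy of the saddle point was lowered by three tenths of a kcal/mol, to match DFT on similar steps.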